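I read the step as drawn: `c1(c(OC[CH:2]=[CH2:1])[c:3]c(/C=C/c2ccc(cc2)N(C)C)oc1=O)C(=O)/C=C/c1ccc(cc1)OC>>N(c1ccc(/C=C/c2oc(c(C(/C=C/c3ccc(OC)cc3)=O)c3OC[CH:2][CH2:1][c:3]23)=O)cc1)(C)C`. One bond has to be made, C1-C3. Nothing has to break outright. C1-C2 becomes a single bond. In kind, the step is an attack of an aryl radical on an allyl group that closes a six-membered ring.

Now the neighbours. C1 is the terminal methylene of the allyl group. C2 is the inner alkene carbon, and it is joined to the methylene that carries the ether oxygen. That oxygen sits on the ring carbon next to C3. C3 is a ring carbon with no hydrogen, and the unpaired electron is drawn there. Its other ring neighbour carries the alkene arm with the dimethylaminophenyl group. The enone arm with the methoxyphenyl group sits two bonds away from C3. In the product, the unpaired electron is drawn on C2.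

I have two questions for the saddle point. How close are C1 and C3 there? How much has C1-C2 stretched? The optimised structure has C1-C3 of length 2.31 Å in the transition state, with a C1-C2 separation of 1.34 Å at the saddle. I set these beside the two minima. The drawn double bond shows C1-C2 of length 1.32 Å at the start of the path. The new ring shows C1-C3 at 1.51 Å at the end of the path, with C1-C2 measuring 1.48 Å at the product end of the path.

How high is the climb? Now for energies: gas-phase electronic energy is meant, counted from the path's first minimum. The source of both geometries and energies is OrbMol v2, which is a neural network potential. I take the step as having a 6.2 kcal/mol barrier. And where does the step stop? The ring closure comes with a -37.7 kcal/mol reaction energy from one end of the path to the other. The path was followed from one starting conformer. The potential imitates ωB97M-V in def2-TZVPD.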